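The ketene `O=[C:9]=[C:4](Cl)Cl` carries two chlorine atoms on C4, and its other carbon, C9, holds the oxygen. The alkyne `CC[C:7]#[C:1]C(F)(F)F` bears an ethyl group on C7 and a trifluoromethyl group on C1, and the two ends of its triple bond thus carry different groups. The reaction as drawn is `O=[C:9]=[C:4](Cl)Cl.CC[C:7]#[C:1]C(F)(F)F>>CC[C:7]1=[C:1](C(F)(F)F)[C:4](Cl)(Cl)[C:9]1=O`. As drawn, from left to right, this step is a [2+2] cycloaddition of a ketene with an alkyne to a cyclobutenone. The new bonds are C4-C1 and C9-C7. C4-C9 drops to a single bond, while C7-C1 is drawn triple in the alkyne and double in the product `CC[C:7]1=[C:1](C(F)(F)F)[C:4](Cl)(Cl)[C:9]1=O`. The product as drawn holds a four-membered ring. C4 keeps both chlorine atoms, and C9 keeps its oxygen as a carbonyl group.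

How high is the saddle point between these two ends of the path, and what figure does it carry in each kind of energy? How far does that figure move from one kind to the next? A barrier can be quoted in several ways, each correct for its own kind of energy, and the kind has to be named along with the figure.

The level is ωB97M-V/def2-TZVP//B3LYP-D3(BJ)/def2-SVP in the gas phase, the energies are given in electronic energy and a barrier is counted from the complex of the two partners, unless something else is named. The calculation finds a barrier of 26.4 kcal/mol at ωB97M-V/def2-TZVP//B3LYP-D3(BJ)/def2-SVP in the gas phase, in electronic energy, above the complex of the two partners for this step. The first term to bring in is the zero-point energy, and with it the saddle point stands at a barrier of 25.9 kcal/mol at ωB97M-V/def2-TZVP//B3LYP-D3(BJ)/def2-SVP in the gas phase, in electronic energy with zero-point energy, above the complex of the two partners. Going from electronic energy to electronic energy with zero-point energy at B3LYP-D3(BJ)/def2-SVP in the gas phase moves the barrier, counted from the complex of the two partners, by 0.5 kcal/mol: the two values count as about the same. Enthalpy is the next kind, and for it the step carries a barrier of 24.9 kcal/mol at ωB97M-V/def2-TZVP//B3LYP-D3(BJ)/def2-SVP in the gas phase, in enthalpy, above the complex of the two partners. Going from electronic energy to enthalpy at B3LYP-D3(BJ)/def2-SVP in the gas phase lowers the barrier, counted from the complex of the two partners, by 1.5 kcal/mol. Free energy comes next, in its harmonic form, and the saddle point stands at a barrier of 29.8 kcal/mol at ωB97M-V/def2-TZVP//B3LYP-D3(BJ)/def2-SVP in the gas phase, in free energy (harmonic, 1 atm), above the complex of the two partners. Going from electronic energy to free energy (harmonic, 1 atm) at B3LYP-D3(BJ)/def2-SVP in the gas phase raises the barrier, counted from the complex of the two partners, by 3.4 kcal/mol. What of the low modes? Treated after Grimme, they give a barrier of 27.9 kcal/mol at ωB97M-V/def2-TZVP//B3LYP-D3(BJ)/def2-SVP in the gas phase, in free energy (low modes after Grimme, 1 atm), above the complex of the two partners. Going from electronic energy to free energy (low modes after Grimme, 1 atm) at B3LYP-D3(BJ)/def2-SVP in the gas phase raises the barrier, counted from the complex of the two partners, by 1.5 kcal/mol.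

The standard state of a free energy is the fixed concentration or pressure at which each species is taken to be present, for dissolved species a fixed molar concentration. On the molar standard state, the harmonic form gives a barrier of 29.8 kcal/mol at ωB97M-V/def2-TZVP//B3LYP-D3(BJ)/def2-SVP in the gas phase, in free energy (harmonic, 1 M), above the complex of the two partners. The treatment of low modes on that same standard state gives a barrier of 27.9 kcal/mol at ωB97M-V/def2-TZVP//B3LYP-D3(BJ)/def2-SVP in the gas phase, in free energy (low modes after Grimme, 1 M), above the complex of the two partners.

One question remains: where does the step lead? The step ends with a -51.1 kcal/mol reaction energy at ωB97M-V/def2-TZVP//B3LYP-D3(BJ)/def2-SVP in the gas phase, in electronic energy, between the minima at the two ends of the path. The path shows a -52.0 kcal/mol reaction energy at B3LYP-D3(BJ)/def2-SVP in the gas phase, in electronic energy, between the minima at the two ends of the path.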